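`COc1cccc([C:5](=[O:1])[CH2:3][SiH3:8])c1`

Let me start with what is drawn. C5 is a carbonyl carbon with O1 on it. C5 also carries an aryl ring, and a methoxy group stands meta to C5 on that ring. C3 is the methylene next to C5. Si8 sits on C3 and has three hydrogens. O1 has C5 as its one neighbour. The step as drawn: `COc1cccc([C:5](=[O:1])[CH2:3][SiH3:8])c1>>COc1cccc([C:5]([O:1][SiH3:8])=[CH2:3])c1`. As drawn, from left to right, this step is a 1,3-shift of a silyl group from carbon to oxygen.

I go through the drawn change bond by bond. Si8-O1 forms. Si8-C3 breaks. C5-O1 drops to a single bond. C3-C5 rises to a double bond. No ring bond forms or breaks.

From the structures one would expect both silicon bonds to change in a single event with no intermediate. The forecaster reasoned that silicon should be easy to reach because it bears only hydrogens. It reasoned that this would ease the barrier. The forecaster argued that the carbon-silicon bond would have to stretch considerably, and that this would cost energy. The transition state should be central. The forecaster judged that Si8-O1 would start to change ahead of Si8-C3 because oxygen would approach silicon while the carbon bond still stood.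

Now I turn to the calculation. What follows is electronic energy at B3LYP-D3(BJ)/def2-SVP in the gas phase, with each barrier counted from the minimum at the reactant end of the path, wherever nothing else is named. Bond orders are Wiberg bond orders in the IAO basis and charges are IAO charges.

First the shape of the path. The blind forecast that the path would run in one stage holds: the path runs in one stage.

I look at Si8 and its two neighbours, O1 and C3. The point at 51% of the stretch of the path in which the bonds change has an electronic energy at B3LYP-D3(BJ)/def2-SVP in the gas phase of 27.5 kcal/mol above the minimum at the reactant end of the path, with 2.00 Å for Si8-O1 (bond order 0.33), 2.13 Å for Si8-C3 (0.62).

Where does the transition state lie? The transition state lies at 62% of the stretch of the path in which the bonds change. The blind forecast that the transition state would be central holds: at the transition state the two forming and breaking bonds stand, on average, at 55% of their change in bond order; under 40% counts as early and over 60% as late, so it is central; the per cent of the stretch measures something else, the place on the way.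

Do Si8-O1 and Si8-C3 change together or one after the other? Si8-O1 is half changed at 58% of the stretch of the path in which the bonds change, and Si8-C3 is half changed at 60% of that stretch. The blind forecast that Si8-O1 would change before Si8-C3 along the path stays open: the calculation does not settle it.

I want the height of the saddle next. The calculation gives a 26.4 kcal/mol barrier in electronic energy above the minimum at the reactant end of the path at ωB97M-V/def2-TZVP//B3LYP-D3(BJ)/def2-SVP in the gas phase. The path itself carries a 30.4 kcal/mol barrier in electronic energy above the minimum at the reactant end of the path at B3LYP-D3(BJ)/def2-SVP in the gas phase. The blind forecast of 30.0 kcal/mol for the barrier in electronic energy above the minimum at the reactant end of the path at B3LYP-D3(BJ)/def2-SVP in the gas phase turned out 0.4 kcal/mol too low, which counts as a hit.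

I go on to Si8 on the far side of the transition state, with O1 and C3 still the atoms to watch. The point at 76% of the stretch of the path in which the bonds change has an electronic energy at B3LYP-D3(BJ)/def2-SVP in the gas phase of 25.8 kcal/mol above the minimum at the reactant end of the path, with 1.83 Å for Si8-O1 (bond order 0.62), 2.40 Å for Si8-C3 (0.20).

From the point at 76% of that stretch the energy has 29.8 kcal/mol yet to fall to the minimum at the product end of the path. The step comes out with a -4.0 kcal/mol reaction energy in electronic energy between the minima at the two ends of the path at B3LYP-D3(BJ)/def2-SVP in the gas phase.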